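Which bonds are new and which are gone in the step `CCC/[CH:8]=[CH:6]/[CH2:5][N+:1](C)(C)[O-:2]>>CCC[C@H:8]([CH:6]=[CH2:5])[O:2][N:1](C)C`, and what sits at its reacting atoms?

The step drawn here, read from left to right, is a [2,3]-Meisenheimer rearrangement of an allylic amine oxide.

In the reactant `CCC/[CH:8]=[CH:6]/[CH2:5][N+:1](C)(C)[O-:2]`, N1 carries two methyl groups and a formal positive charge, and O2, bonded to N1, carries a formal negative charge. C5 is a methylene group that links N1 to the alkene carbon C6. The other alkene carbon, C8, bears one hydrogen and a propyl group, and the double bond C8-C6 is drawn trans. The reactant is thus an open-chain amine oxide with a six-carbon chain that runs from C5 through C6 and C8 into the propyl group.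

The product `[CH2:5]=[CH:6][C@@H:8](CCC)[O:2][N:1](C)C` is an isomer of the reactant, a hydroxylamine derivative in which N1 and O2 carry no formal charge. On the product side, the bond C8-O2 forms, a new link between the oxygen and the alkene carbon that bears the propyl group. The bond C5-N1 breaks, which detaches the nitrogen from the chain. Within the chain, C6-C5 rises to a double bond and C8-C6 drops to a single bond. C5 becomes the methylene end of a vinyl group, and C8 is drawn as a stereocentre with one configuration.

Both reaction energies are differences between the reactant and the product, each at its lowest located minimum, product side less reactant side; the class is one in which one molecule becomes another; the geometries, the harmonic frequencies and the energies all come from one level, B3LYP-D3(BJ)/def2-SVP in the gas phase.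

The correction of this step is -1.3 kcal/mol: its reaction energy is -15.4 kcal/mol in electronic energy and -16.7 kcal/mol with zero-point energy.

Every vibration keeps some energy even at absolute zero, its zero-point energy, and the correction is the change of that energy; as many molecules leave as entered, and what changes is how stiff the vibrations are.

Taking every class together, over 17,607 computed steps in which one molecule becomes another, none larger than 26 non-hydrogen atoms, the corrections centre on a median of 0.0 kcal/mol, with four in five between -0.9 kcal/mol and +1.9 kcal/mol; for a step whose class is not counted, that gives the rule by the count of molecules: the electronic reaction energy as it stands, margin 1.9 kcal/mol.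

Taken by itself, this class has 91 counted steps with a median correction of -0.6 kcal/mol, and -1.0 kcal/mol to -0.1 kcal/mol holds four in five; the step told here stands under that range.

The reaction energy with zero-point energy of a further step of this class is estimated as its electronic reaction energy less 0.6 kcal/mol, the margin being 0.5 kcal/mol (how far that range reaches from its median: at least four in five of the counted steps stay within that margin); the margins told here describe the correction's spread, not the reaction energy's accuracy; this class's margin exceeds half of its median correction (0.5 kcal/mol against 0.6 kcal/mol): four in five counted steps are corrected the same way, by anything from -1.0 kcal/mol to -0.1 kcal/mol, so the class's rule gives the sign rather than the amount.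

On this step the rule by the count of molecules adds nothing: -15.4 kcal/mol against -16.7 kcal/mol computed, 1.3 kcal/mol apart, inside the count's margin of 1.9 kcal/mol.

The class's rule yields -15.4 kcal/mol less 0.6 kcal/mol, that is -16.0 kcal/mol, and leaves 0.7 kcal/mol to the computed -16.7 kcal/mol: outside the class's margin of 0.5 kcal/mol; here the class's rule comes nearer.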